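`Clc1ccc([CH:1]=[N+:3]=[N-:9])cc1.CS[C:2]#[C:4]C`

The diazo carbon C1 carries one hydrogen and a para-chlorophenyl ring and stands next to N3, with N9 at the end of the chain. In the other molecule, the triple bond joins C2, which bears a methylthio group, to C4, which bears a methyl group.

What do these atoms do? The reaction as drawn is `Clc1ccc([CH:1]=[N+:3]=[N-:9])cc1.CS[C:2]#[C:4]C>>CS[C:2]1=[C:4](C)[C@H:1](c2ccc(Cl)cc2)[N:3]=[N:9]1`. As drawn, from left to right, this step is a 1,3-dipolar cycloaddition of a diazo compound to an alkyne. Two bonds form, C1-C4 and N9-C2, and a ring of five atoms closes.

What should the structures lead one to anticipate? The forecaster reasoned that the diazo compound would be the nucleophilic partner. It expected the methyl and methylthio groups to act as donors and to leave the alkyne a poor acceptor. The forecaster reasoned that the aryl ring on C1 would slow the addition. The forecaster judged that joining C1 to C4 would be the less natural electronic match. These points should raise the barrier. The forecaster reasoned that exchanging pi bonding for two new sigma bonds would make the step exothermic. It expected the lost conjugation between the ring and the diazo group to trim that gain.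

How high is the barrier? Unless something else is named, barriers are counted from the separated molecules and given in electronic energy, in the gas phase, at ωB97M-V/def2-TZVP//B3LYP-D3(BJ)/def2-SVP. The calculation finds a 15.8 kcal/mol barrier at ωB97M-V/def2-TZVP//B3LYP-D3(BJ)/def2-SVP in the gas phase, in electronic energy, above the separated molecules. The blind forecast of 21.0 kcal/mol for the barrier in electronic energy above the separated molecules at ωB97M-V/def2-TZVP//B3LYP-D3(BJ)/def2-SVP in the gas phase proved 5.2 kcal/mol too high.

What does the kind of energy do to this figure? Adding zero-point energy leads to a 16.7 kcal/mol barrier at ωB97M-V/def2-TZVP//B3LYP-D3(BJ)/def2-SVP in the gas phase, in electronic energy with zero-point energy, above the separated molecules.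

The enthalpy of activation is the difference in enthalpy between the saddle point and the starting molecules. Its value here is a 16.3 kcal/mol barrier at ωB97M-V/def2-TZVP//B3LYP-D3(BJ)/def2-SVP in the gas phase, in enthalpy, above the separated molecules.

Free energy is the next step, and it brings a 29.8 kcal/mol barrier at ωB97M-V/def2-TZVP//B3LYP-D3(BJ)/def2-SVP in the gas phase, in free energy (harmonic, 1 atm), above the separated molecules. Treating the low modes apart yields a 30.6 kcal/mol barrier at ωB97M-V/def2-TZVP//B3LYP-D3(BJ)/def2-SVP in the gas phase, in free energy (low modes after Grimme, 1 atm), above the separated molecules. A change of standard state yields a 27.9 kcal/mol barrier at ωB97M-V/def2-TZVP//B3LYP-D3(BJ)/def2-SVP in the gas phase, in free energy (harmonic, 1 M), above the separated molecules. With both changes, the saddle point stands at a 28.7 kcal/mol barrier at ωB97M-V/def2-TZVP//B3LYP-D3(BJ)/def2-SVP in the gas phase, in free energy (low modes after Grimme, 1 M), above the separated molecules.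

What do other levels of theory say? One set of structures, the saddle point and the minima on both sides as optimised at B3LYP-D3(BJ)/def2-SVP, gives a barrier in electronic energy above the separated molecules in the gas phase of 12.5 kcal/mol at B3LYP-D3(BJ)/def2-SVP, 18.1 kcal/mol at M06-2X/def2-TZVP, 13.7 kcal/mol at PBE0-D3(BJ)/def2-TZVP, 18.5 kcal/mol at ωB97X-D/def2-TZVP and 15.8 kcal/mol at ωB97M-V/def2-TZVP.

What does a continuum around the molecules change? The barrier, counted from the separated molecules, rises by 1.2 kcal/mol on the way from the gas phase into a conductor-like polarizable continuum model of acetonitrile, at B3LYP-D3(BJ)/def2-SVP, in electronic energy.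

Where does the step lead? The step shows a reaction energy of -44.3 kcal/mol at ωB97M-V/def2-TZVP//B3LYP-D3(BJ)/def2-SVP in the gas phase, in electronic energy, between the minima at the two ends of the path. The calculation also has a reaction energy of -53.2 kcal/mol at ωB97M-V/def2-TZVP//B3LYP-D3(BJ)/def2-SVP in the gas phase, in electronic energy, between the separate, relaxed molecules of the two sides. The blind forecast of -40.0 kcal/mol for the reaction energy in electronic energy between the separate, relaxed molecules of the two sides at ωB97M-V/def2-TZVP//B3LYP-D3(BJ)/def2-SVP in the gas phase proved 13.2 kcal/mol too high.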